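Let us begin with what the forecaster sees: the structures, the bonds that change, the level and the medium. What it does not see is any number of the calculation. So we put the drawing on the board first: `C[S@+:7](Cc1cc(C(=O)[O-])[nH]n1)[O-:6].Fc1ccc(cc1)[CH2:8][Br:2]>>C[S@+:7](Cc1cc(C(=O)[O-])[nH]n1)[O:6][CH2:8]c1ccc(F)cc1.[Br-:2]`. On the left, the substrate has S7 carrying a methyl group, O6 and a methylene group. That methylene group is joined to a five-membered ring with two nitrogens, and the ring bears a carboxylate. S7 has a formal positive charge and O6 a formal negative one. The other partner is the fluorobenzyl bromide. On the right, O6-C8 is a new bond, C8-Br2 is lost, and bromide stands alone as an ion. The change drawn is a substitution of halide by an anion.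

Now we follow the forecaster's thinking. The forecaster reasoned that O6 would attack C8 from the side opposite the bromine. It reasoned that charge would separate across this step and that only the molecule itself could stabilise that separation. The forecaster expected the ring next to C8 to delocalise a positive charge there, and it expected bromide to be a good leaving group. The forecaster thought that the carboxylate would anchor the reactants by attracting hydrogens and the polarised carbon of the bromide. It argued that this attraction would be partly given up at the transition state, and that the barrier should be raised as a result. The forecaster assumed that the ring's nitrogen-bound hydrogen and the positive sulfur would attract the departing bromide, and that this would offset part of the cost. The forecaster judged the barrier from the balance of these effects. It expected C8-Br2 to be strongly stretched at the saddle point. It expected O6-C8 to be long there relative to its final value.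

Now we turn to the calculation. The neural network potential OrbMol v2 produced the energies and coordinates. One convention goes up on the board: barriers start from the complex of both partners, in gas-phase electronic energy, save where noted. How high is the climb? The calculation finds a 31.2 kcal/mol barrier. The blind guess of 26.0 kcal/mol for the barrier lies 5.2 kcal/mol under the calculated value. The path started from one starting conformer.

Next we look at the bonds, with one note first: Wiberg bond orders and charges stem from GFN2-xTB. At the saddle point, the three atoms O6, C8 and Br2 form an angle O6-C8-Br2 of 158° at the transition state. On the sulfur side we read an S7-O6 bond order of 1.50 at the saddle.

We take the new bond next. In the product we note O6-C8 at 1.47 Å at the end of the path. At the transition state the new bond carries an O6-C8 bond order of 0.43 at the transition state and has an O6-C8 separation of 1.83 Å at the saddle. The guess of 2.00 Å for O6-C8 is 0.17 Å longer than the calculated value.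

That leaves the bond to bromine. In the reactants we find C8-Br2 measuring 1.98 Å at the reactant end. At the saddle point the same bond carries a C8-Br2 bond order of 0.31 at the transition state and has C8-Br2 at 2.81 Å in the transition state. The forecast of 2.50 Å for C8-Br2 is 0.31 Å shorter than the calculated value. The potential approximates ωB97M-V/def2-TZVPD.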